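Groups at the reacting atoms, straight off the drawing: `[CH:4]#[N+:5][NH-:1].C[C:3](c1cccs1)=[O:9]>>C[C@@:3]1(c2cccs2)[NH:1][N:5]=[CH:4][O:9]1`. The step drawn here, read from left to right, is a 1,3-dipolar cycloaddition of a nitrile imine to a carbonyl group. In the nitrile imine, C4 carries a single hydrogen and is triple-bonded to N5, which has a formal plus charge. N5 is singly bonded to N1, which carries one hydrogen and a formal minus charge. Neither end of this partner has a carbon substituent. In the ketone, C3 is the carbonyl carbon, doubly bonded to O9. It has a methyl group on one side and, on the other, a thiophene ring attached through the ring carbon next to sulfur. The product is a neutral ring of five atoms with no formal charges, running C3, N1, N5, C4, O9 and back to C3. Two bonds form, C4-O9 and N1-C3, and both are new on the product side. None is drawn as breaking outright. O9-C3 drops to a single bond, and C4-N5 is drawn triple in the nitrile imine and double in the product. C3 in the product bears four different groups (methyl, thiophene ring, N1 and O9) and is drawn as a stereocentre with one configuration. The two levels differ in how the energy is computed, not in the structures: the geometries are those of B3LYP-D3(BJ)/def2-SVP; each reaction energy is taken between the separate, relaxed molecules of the two sides; the comparison is of electronic energies in the gas phase. For this step the calculation gives a reaction energy of -37.5 kcal/mol at B3LYP/def2-SVP and of -43.5 kcal/mol at B3LYP-D3(BJ)/def2-SVP, a shift of -6.0 kcal/mol. Among the 80 steps counted for this class, the same change of level shifts the reaction energy by -6.5 kcal/mol in the median, by -8.6 kcal/mol to -4.4 kcal/mol in eight of ten; this step, one of those counted, lies inside that span. Given a further step of the class, the class's rule gives that step's reaction energy at B3LYP-D3(BJ)/def2-SVP as the one at B3LYP/def2-SVP less 6.5 kcal/mol, with a margin of 2.1 kcal/mol, as far as that span reaches from the median; what the margin covers is the shift's spread among the counted steps, not the error of either level. This step by the rule: -37.5 kcal/mol less 6.5 kcal/mol comes to -44.0 kcal/mol; at B3LYP-D3(BJ)/def2-SVP the calculation gives -43.5 kcal/mol, a gap of 0.5 kcal/mol, inside the margin; the rule aside, 6.0 kcal/mol separates the value at B3LYP/def2-SVP from the value at B3LYP-D3(BJ)/def2-SVP.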